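Two bonds have to be made and none has to be broken outright in `C[CH:4]=[N+:3]=[N-:7].C/[CH:2]=[N:5]/c1ccc(Cl)cc1>>C[C@H:4]1[N:3]=[N:7][N:5](c2ccc(Cl)cc2)[C@@H:2]1C`: C4-C2 and N7-N5 are the new ones. The step drawn here, read from left to right, is a 1,3-dipolar cycloaddition of a diazo compound to an imine.

The diazo partner, `C[CH:4]=[N+:3]=[N-:7]`, is a two-carbon chain that ends in a diazo group. C4 carries a methyl group and one hydrogen and is drawn with a double bond to N3. N3 carries the formal plus charge and is joined by a second double bond to N7, the end nitrogen, which carries the formal minus charge. The imine is `C/[CH:2]=[N:5]/c1ccc(Cl)cc1`. Its C2 carries a methyl group and one hydrogen and is drawn with a double bond to N5. N5 carries a phenyl ring, and the chlorine stands on the ring carbon opposite the one bound to N5. Across the C2-N5 double bond, the methyl group and the ring are drawn trans.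

Carbon meets carbon and nitrogen meets nitrogen: C4 of the diazo compound bonds to C2 of the imine, and N7 bonds to N5. C4-N3 drops to a single bond, and C2-N5 drops to a single bond. N3 and N7 are drawn with a double bond on both sides of the arrow.

What is new in `C[C@@H:2]1[C@@H:4](C)[N:3]=[N:7][N:5]1c1ccc(Cl)cc1` is a five-membered ring with three nitrogens in a row and two carbons side by side. C4 now bears its methyl group, its hydrogen, N3 and C2. C2 bears its methyl group, its hydrogen, N5 and C4. N5 bears the chlorophenyl ring, C2 and N7. The formal charges of the diazo group are gone, and C4 and C2 are both drawn as stereocentres.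

Gas phase, electronic energies, barriers from the separated molecules; the geometries come from B3LYP-D3(BJ)/def2-SVP. Between M06-2X/def2-TZVP and ωB97M-V/def2-TZVP this step's barrier moves by -1.4 kcal/mol: from 16.1 kcal/mol to 14.7 kcal/mol. Eight of ten of the 54 steps of its class computed alike show a move between -2.4 kcal/mol and -0.9 kcal/mol, with a median of -1.8 kcal/mol: this step lies inside that span. For a next step of this class computed alike: add the class's median to the barrier at M06-2X/def2-TZVP and allow for 0.9 kcal/mol: in eight of ten or more of these steps the sum lay that near the barrier at ωB97M-V/def2-TZVP. This step's own sum, 14.3 kcal/mol, misses its barrier at ωB97M-V/def2-TZVP by 0.4 kcal/mol: within the allowance; without the median added the miss is 1.4 kcal/mol; this step is one of the 54 steps counted.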